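`c1ccc(C/[C:3](=[O+:4]/[O-:5])[CH2:1]c2ccccn2)nc1`

C3 is the centre of the reacting unit: it is double-bonded to O4, which carries a formal positive charge and is bonded to O5, which carries a formal negative charge. Two arms sit on C3, and each is a methylene group bearing a pyridine ring through the ring carbon next to the ring nitrogen. One of these methylene carbons is C1, and H1 is one of its two hydrogens. The reaction as drawn is `c1ccc(C/[C:3](=[O+:4]/[O-:5])[CH2:1]c2ccccn2)nc1>>c1ccc(C/[C:3]([O:4][OH:5])=[CH:1]/c2ccccn2)nc1`. The step drawn here, read from left to right, is a 1,4-shift of a hydrogen from the syn alkyl group of a carbonyl oxide to its end oxygen. In the drawing the H1-C1 bond breaks and the H1-O5 bond forms. C1-C3 rises to a double bond, and C3-O4 drops to a single bond. The second arm on C3 is unchanged in the drawing.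

From the structures one would expect the shift to be fairly easy. The forecaster reasoned that the formally negative O5 would be a good acceptor of hydrogen and that the carbonyl oxide would be a high-energy species. The forecaster expected the pyridine ring on C1 to weaken the H1-C1 bond. The ring nitrogen should acidify H1 slightly. The new double bond should be conjugated with that ring in the product. The arm on C3 was thought to be a spectator. The forecaster concluded that the barrier should lie somewhat below that of an unactivated alkyl case. The reaction should run clearly downhill. The forecaster reasoned that a neutral peroxide with a conjugated double bond would form from a charge-separated unit. It argued that the loss of charge separation and the gain of conjugation would more than repay the weak H1-O5 bond.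

Placing this step on an energy scale needs a convention: unless something else is named, an energy here is an electronic energy at ωB97M-V/def2-TZVP on geometries from B3LYP-D3(BJ)/def2-SVP in the gas phase, and a barrier is counted from the reactant at its lowest located minimum. The saddle point of the shift stands at a barrier in electronic energy above the reactant at its lowest located minimum at ωB97M-V/def2-TZVP//B3LYP-D3(BJ)/def2-SVP in the gas phase that comes to 20.2 kcal/mol. The blind forecast of 15.0 kcal/mol for the barrier in electronic energy above the reactant at its lowest located minimum at ωB97M-V/def2-TZVP//B3LYP-D3(BJ)/def2-SVP in the gas phase was 5.2 kcal/mol too low.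

Zero-point energy is the vibrational energy that a molecule retains even in its lowest vibrational level. With that term included, the calculation arrives at a barrier in electronic energy with zero-point energy above the reactant at its lowest located minimum at ωB97M-V/def2-TZVP//B3LYP-D3(BJ)/def2-SVP in the gas phase that comes to 17.8 kcal/mol. Enthalpy is the next kind of energy, and here the step has a barrier in enthalpy above the reactant at its lowest located minimum at ωB97M-V/def2-TZVP//B3LYP-D3(BJ)/def2-SVP in the gas phase that comes to 17.6 kcal/mol. Passing to free energy, the step shows a barrier in free energy (harmonic, 1 atm) above the reactant at its lowest located minimum at ωB97M-V/def2-TZVP//B3LYP-D3(BJ)/def2-SVP in the gas phase that comes to 17.0 kcal/mol. With the low modes treated after Grimme, one arrives at a barrier in free energy (low modes after Grimme, 1 atm) above the reactant at its lowest located minimum at ωB97M-V/def2-TZVP//B3LYP-D3(BJ)/def2-SVP in the gas phase that comes to 17.5 kcal/mol. The remaining choice is the standard state. The harmonic treatment then yields a barrier in free energy (harmonic, 1 M) above the reactant at its lowest located minimum at ωB97M-V/def2-TZVP//B3LYP-D3(BJ)/def2-SVP in the gas phase that comes to 17.0 kcal/mol. The treatment after Grimme then yields a barrier in free energy (low modes after Grimme, 1 M) above the reactant at its lowest located minimum at ωB97M-V/def2-TZVP//B3LYP-D3(BJ)/def2-SVP in the gas phase that comes to 17.5 kcal/mol.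

Where the step leads is a question of reaction energy. The step shows a reaction energy in electronic energy between the minima at the two ends of the path at B3LYP-D3(BJ)/def2-SVP in the gas phase that comes to -14.7 kcal/mol. It also shows a reaction energy in electronic energy between the minima at the two ends of the path at ωB97M-V/def2-TZVP//B3LYP-D3(BJ)/def2-SVP in the gas phase that comes to -15.8 kcal/mol. The two sides show a reaction energy in electronic energy between the separate, relaxed molecules of the two sides at ωB97M-V/def2-TZVP//B3LYP-D3(BJ)/def2-SVP in the gas phase that comes to -22.1 kcal/mol. The blind forecast of -21.0 kcal/mol for the reaction energy in electronic energy between the separate, relaxed molecules of the two sides at ωB97M-V/def2-TZVP//B3LYP-D3(BJ)/def2-SVP in the gas phase was 1.1 kcal/mol too high, which counts as a hit.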